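Reading the groups off `CC(=O)O[C:4]1=[CH:8][CH2:9][N:7]=[N:1][C@@H:3]1C>>CC(=O)O/[C:4]([CH:8]=[CH2:9])=[CH:3]\C.[N:7]#[N:1]`: C4 carries the acetate ester group through its oxygen, and C3, its ring neighbour, carries a methyl group and one hydrogen. As drawn, from left to right, this step is a retro-Diels-Alder loss of dinitrogen from a 3,6-dihydropyridazine to a diene.

The reactant is a six-membered ring, read round as C4, C8, C9, N7, N1, C3 and back to C4. It holds two double bonds, one between the carbons C8 and C4 and one between the nitrogens N1 and N7. C8 carries one hydrogen and C9 is a methylene carbon with no other group on it. C4 carries no hydrogen. C3 is the one stereocentre of the ring as drawn. The nitrogens carry nothing but their ring bonds, N1 to C3 and N7 to C9.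

Two bonds have to go: C9-N7 breaks and C3-N1 breaks. Those are the only links between the nitrogen pair and the carbons, so the pair comes away as a free molecule, and N1-N7 rises to a triple bond. No bond forms between atoms that were apart in the reactant. The four ring carbons stay joined as a chain, and the bonding along it is rewritten: C9-C8 rises to a double bond, C4-C3 rises to a double bond, and C8-C4 drops to a single bond. The ester group and the methyl group keep their own bonds throughout.

New in the product is an open diene, with a methylene end at C9, the ester oxygen on the inner carbon C4, and the methyl group on the alkene carbon C3, which is no longer a stereocentre. As drawn, the ester oxygen and the methyl group stand cis across C4-C3.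

Counted from the reactant at its lowest located minimum; in this class one molecule passes through the saddle point; all at B3LYP-D3(BJ)/def2-SVP in the gas phase, the geometries and harmonic frequencies too. Vibrations keep half a quantum each even at absolute zero: the zero-point energy; its change on the way to the saddle point goes into the barrier. A correction of -1.8 kcal/mol leads from 8.4 kcal/mol in electronic energy to 6.6 kcal/mol with zero-point energy. 337 reactions of the class are counted: their median correction is -1.8 kcal/mol, and four of five run from -2.0 kcal/mol to -1.6 kcal/mol. For a further reaction of the class: its electronic barrier less 1.8 kcal/mol, margin 0.2 kcal/mol: enough in at least four of five counted reactions. Here: 6.6 kcal/mol with the median correction, 6.6 kcal/mol by the calculation: 0.0 kcal/mol apart, inside the margin.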